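`CN(C)C(=O)[C:7]1=[CH:2][C@@H:6](C)[O:8]1>>CN(C)C(=O)[C:7](/[CH:2]=[CH:6]/C)=[O:8]`

`CC(=O)O[C:7]1=[CH:2][C@H:6](C)[O:8]1>>CC(=O)O[C:7](/[CH:2]=[CH:6]/C)=[O:8]`

Each of the two reactions drawn here, read from left to right, is a four-electron ring opening of a 2H-oxete.

The one change: the group on C7. The dimethylcarbamoyl member has a dimethylcarbamoyl group there, tied to C7 through its carbonyl carbon, and the acetoxy member has an acetoxy group, tied to C7 through its single-bonded oxygen. Each reactant is a four-membered ring of three carbons and one oxygen, with one carbon-carbon double bond inside the ring. Ring atoms, going round: O8, C7, C2, C6. C7 holds the varied group, C2 a hydrogen, C6 a hydrogen and a methyl group. Bonds, for both members: O8-C6 breaks, and no new bond forms between atoms that were apart. The ring opens into a chain. O8-C7 rises to a double bond, C7-C2 drops to a single bond, C2-C6 rises to a double bond. Where the group sits: C7 is no end of the breaking bond; it is bonded to O8, which is one end. Products: the dimethylcarbamoyl member gives an open-chain enone, its ketone carbon C7 bonded to the amide carbonyl; the acetoxy member gives a mixed anhydride, with C7 as one of its two carbonyl carbons. Both carry a trans C2-C6 double bond, with the methyl group on C6.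

Both kinds of energy rest on the geometries computed at B3LYP-D3(BJ)/def2-SVP, and the harmonic frequencies are computed there too; two barriers that lie 1.0 kcal/mol or less apart count as too close to call; the zero of both barriers is the reactant at its lowest located minimum; the level B3LYP-D3(BJ)/def2-SVP and the gas phase apply to every barrier here; the free energies are for 298.15 K, each molecule taken as an ideal gas at 1 atm.

In electronic energy, the dimethylcarbamoyl member has a barrier of 22.4 kcal/mol and the acetoxy member one of 19.2 kcal/mol: the acetoxy member has the lower barrier, by 3.2 kcal/mol.

In free energy one finds a barrier of 20.9 kcal/mol for the dimethylcarbamoyl member and of 16.4 kcal/mol for the acetoxy member; the gap is 4.5 kcal/mol, and the lower barrier is the acetoxy member's.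

The barriers move by -1.5 kcal/mol for the dimethylcarbamoyl member and by -2.8 kcal/mol for the acetoxy member between electronic energy and free energy; the acetoxy member's barrier less the dimethylcarbamoyl member's makes a gap of -3.2 kcal/mol before the change and of -4.5 kcal/mol after, a move of 1.3 kcal/mol.

Across 368 counted pairs of 264 reactions in this class, the sizes of the moves have these medians: 1.9 kcal/mol for a barrier, 0.4 kcal/mol for a gap; for eight of ten gaps the move is 1.0 kcal/mol or less; counted over the 296 pairs whose gap is called in electronic energy: the same order in free energy in 282, the other order in none, too close to call in 14; the count takes in this pair too.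

Should a further pair of this class come up, the gap in free energy is estimated as the gap in electronic energy, plus or minus 1.0 kcal/mol in eight cases of ten; the barriers themselves move at least twice as far: 1.9 kcal/mol in the median against 0.4 kcal/mol; how true the harmonic treatment is lies outside these numbers.

For this pair the gap's move is 1.3 kcal/mol: beyond the 1.0 kcal/mol that covers eight cases of ten; the acetoxy member has the lower barrier in electronic energy and in free energy alike: the order holds.

How often such an estimate holds was counted on some computed cases of the class; for further cases it may hold less often.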